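Let us put the step on the board: `C/[N:5]=[CH:7]/[C:2](C1CC1)=[CH:3]\[O:9][C:1](C)=O>>C[N:5](/[CH:7]=[C:2](/C1CC1)[CH:3]=[O:9])[C:1](C)=O`. We start with what sits on the reacting atoms. N5 carries a methyl group and a double bond to C7. C7 is joined to C2, which bears a cyclopropyl ring and a double bond to C3. C3 holds O9, and O9 carries the acetyl group through C1.

The step drawn here, read from left to right, is a 1,5-shift of an acyl group from oxygen to nitrogen.

N5-C1 forms and O9-C1 breaks. Along the chain, C7-C2 rises to a double bond and C3-O9 rises to a double bond, while N5-C7 drops to a single bond and C2-C3 drops to a single bond.

What should we make of this from the drawing alone? The forecaster pictured the nitrogen lone pair attacking C1 as the bond to O9 loosened. The forecaster expected a clearly downhill step. It reasoned that an amide should be more stable than an enol ester because the nitrogen lone pair would delocalize into the carbonyl better. It thought that the new aldehyde carbonyl should be worth more than the carbon-nitrogen double bond it replaced. The forecaster judged that the nitrogen should be a moderate nucleophile and the ester carbonyl a moderate electrophile. It argued that the reactant would have to twist out of its planar conjugated geometry to bring N5 over C1. It assumed that no solvent would relieve the charge separation.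

Now we fix our convention: barriers are counted from the minimum at the reactant end of the path; unless something else is named they are given in electronic energy, in the gas phase, at ωB97M-V/def2-TZVP//B3LYP-D3(BJ)/def2-SVP. The calculation gives a barrier of 11.1 kcal/mol in electronic energy above the minimum at the reactant end of the path at ωB97M-V/def2-TZVP//B3LYP-D3(BJ)/def2-SVP in the gas phase. The blind forecast of 28.0 kcal/mol for the barrier in electronic energy above the minimum at the reactant end of the path at ωB97M-V/def2-TZVP//B3LYP-D3(BJ)/def2-SVP in the gas phase lies 16.9 kcal/mol over the calculated value.

Now we walk through the kinds of energy. Zero-point energy joins in, and we write a barrier of 11.2 kcal/mol in electronic energy with zero-point energy above the minimum at the reactant end of the path at ωB97M-V/def2-TZVP//B3LYP-D3(BJ)/def2-SVP in the gas phase.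

The enthalpy of activation is the difference in enthalpy between the saddle point and the reactant minimum. Our board now carries a barrier of 10.4 kcal/mol in enthalpy above the minimum at the reactant end of the path at ωB97M-V/def2-TZVP//B3LYP-D3(BJ)/def2-SVP in the gas phase.

Free energy brings us to a barrier of 12.5 kcal/mol in free energy (harmonic, 1 atm) above the minimum at the reactant end of the path at ωB97M-V/def2-TZVP//B3LYP-D3(BJ)/def2-SVP in the gas phase. With the low modes and the standard state changed as well, the calculation arrives at a barrier of 12.3 kcal/mol in free energy (low modes after Grimme, 1 M) above the minimum at the reactant end of the path at ωB97M-V/def2-TZVP//B3LYP-D3(BJ)/def2-SVP in the gas phase.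

We keep the same geometries and change the level. The barrier in electronic energy above the minimum at the reactant end of the path in the gas phase, always with the saddle point and the minima on both sides as optimised at B3LYP-D3(BJ)/def2-SVP, comes to 8.6 kcal/mol at B3LYP-D3(BJ)/def2-SVP, 10.9 kcal/mol at M06-2X/6-311+G(d,p), 7.9 kcal/mol at PBE0-D3(BJ)/def2-TZVP, 10.0 kcal/mol at ωB97X-D/6-311+G(d,p) and 11.1 kcal/mol at ωB97M-V/def2-TZVP.

Two solvents come last. Going from the gas phase to the SMD (solvation model based on density) continuum model of toluene at B3LYP-D3(BJ)/def2-SVP, in electronic energy, lowers the barrier, counted from the minimum at the reactant end of the path, by 1.4 kcal/mol. Moving to the other solvent, going from the gas phase to the SMD (solvation model based on density) continuum model of acetonitrile at B3LYP-D3(BJ)/def2-SVP, in electronic energy, lowers the barrier, counted from the minimum at the reactant end of the path, by 2.5 kcal/mol.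

Where does the step lead? We note a -6.2 kcal/mol reaction energy in electronic energy between the minima at the two ends of the path at B3LYP-D3(BJ)/def2-SVP in the gas phase. The step ends with a -4.3 kcal/mol reaction energy in electronic energy between the minima at the two ends of the path at ωB97M-V/def2-TZVP//B3LYP-D3(BJ)/def2-SVP in the gas phase. The blind forecast of -12.0 kcal/mol for the reaction energy in electronic energy between the minima at the two ends of the path at ωB97M-V/def2-TZVP//B3LYP-D3(BJ)/def2-SVP in the gas phase lies 7.7 kcal/mol under the calculated value.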